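Let us start with the bonds you have to make and break. In the reaction `C[O:2][C:4][CH2:1]C(F)(F)F>>C[O:2]/[CH:4]=[CH:1]/C(F)(F)F`, H1-C1 breaks, H1-C4 forms and C1-C4 rises to a double bond. O2 sits on C4 at both ends, and it carries a methyl group. Now look at the reactant end: C4 carries two bonds as drawn, one to O2 and one to C1, and H1 stands on the neighbouring carbon, C1. All six members share this one step.

What differs, then? One group on C1, the atom that gives up H1. The first atom of that group is two bonds away from C4. In `C[O:2][C:4][CH2:1]F` the group is fluoro: a fluorine atom stands on C1 itself. In the other five members, C1 is bonded to a second carbon. Three of these groups are open chains: the methyl member, `CC[C]OC`, the difluoromethyl member, `CO[C]CC(F)F`, and the trifluoromethyl member, whose group carbon bears none, two and three fluorine atoms in turn. Two of them are rings of five atoms: the 2-furyl member, `CO[C]Cc1ccco1`, with one oxygen in the ring, and the 1,3-dioxolan-2-yl member, `CO[C]CC1OCCO1`, with two.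

That leaves you with three questions. How high is the barrier for each group? Does the energy of the whole step change along with it? And where does H1 stand at the top of the climb?

You need a convention for the energies now: the level is ωB97M-V/def2-TZVP//B3LYP-D3(BJ)/def2-SVP in the gas phase and the energies are given in electronic energy, unless something else is named; a barrier is counted from the minimum at the reactant end of the path. How high, then, is the climb for the six groups? In rising order of the barrier in electronic energy above the minimum at the reactant end of the path at ωB97M-V/def2-TZVP//B3LYP-D3(BJ)/def2-SVP in the gas phase: the 2-furyl member, 20.9 kcal/mol, and the methyl member, 21.2 kcal/mol, about the same; the 1,3-dioxolan-2-yl member, 23.2 kcal/mol, and the fluoro member, 23.7 kcal/mol, and the difluoromethyl member, 23.8 kcal/mol, about the same; the trifluoromethyl member, 26.7 kcal/mol. Across the six groups you are looking at a range of 5.8 kcal/mol between the lowest and the highest value of the barrier in electronic energy above the minimum at the reactant end of the path at ωB97M-V/def2-TZVP//B3LYP-D3(BJ)/def2-SVP in the gas phase in the series.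

Next take the product end of the path. For the two groups with several fluorine atoms on their carbon, the calculation gives a reaction energy for the trifluoromethyl member of -48.5 kcal/mol in electronic energy between the minima at the two ends of the path at ωB97M-V/def2-TZVP//B3LYP-D3(BJ)/def2-SVP in the gas phase, and a reaction energy for the difluoromethyl member of -47.6 kcal/mol in electronic energy between the minima at the two ends of the path at ωB97M-V/def2-TZVP//B3LYP-D3(BJ)/def2-SVP in the gas phase. Fluorine on C1 itself comes with a reaction energy for the fluoro member of -44.8 kcal/mol in electronic energy between the minima at the two ends of the path at ωB97M-V/def2-TZVP//B3LYP-D3(BJ)/def2-SVP in the gas phase, and the methyl group with a reaction energy for the methyl member of -47.3 kcal/mol in electronic energy between the minima at the two ends of the path at ωB97M-V/def2-TZVP//B3LYP-D3(BJ)/def2-SVP in the gas phase. For the two rings you have a reaction energy for the 2-furyl member of -49.4 kcal/mol in electronic energy between the minima at the two ends of the path at ωB97M-V/def2-TZVP//B3LYP-D3(BJ)/def2-SVP in the gas phase, and a reaction energy for the 1,3-dioxolan-2-yl member of -46.8 kcal/mol in electronic energy between the minima at the two ends of the path at ωB97M-V/def2-TZVP//B3LYP-D3(BJ)/def2-SVP in the gas phase. Does the reaction energy go along with the barrier here?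

Among the six members, in four of the seven pairs that differ in both, the lower barrier in electronic energy above the minimum at the reactant end of the path at ωB97M-V/def2-TZVP//B3LYP-D3(BJ)/def2-SVP in the gas phase goes with the lower reaction energy between the minima at the two ends of the path, in the other three with the higher: the two do not go one way together; in four further pairs the barrier differs though the reaction energy does not.

Turn now to the moving hydrogen. Where does H1 stand at the saddle point? For the 2-furyl group, H1-C4 at the transition state of the 2-furyl member, 1.32 Å, and H1-C1, 1.33 Å, are about the same. Compare the methyl group, with 1.31 Å for H1-C4 and 1.34 Å for H1-C1 at the transition state of the methyl member, and the trifluoromethyl group, with 1.32 Å for H1-C4 and 1.34 Å for H1-C1 at the transition state of the trifluoromethyl member.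

One definition comes in here: by bond order is meant the Wiberg bond order in the IAO basis, at B3LYP-D3(BJ)/def2-SVP. How far have the two bonds to H1 come along the path? The transition state is central in all six members. Take the 2-furyl group as your example: H1-C4 has made 46% of its change in bond order at the transition state of the 2-furyl member, and H1-C1 has made 50% of its change in bond order. Now the trifluoromethyl group: H1-C4 has made 48% of its change in bond order at the transition state of the trifluoromethyl member, and H1-C1 has made 51% of its change in bond order. The dioxolane ring gets a word of its own: H1-C4 has made 48% of its change in bond order at the transition state of the 1,3-dioxolan-2-yl member, and H1-C1 has made 52% of its change in bond order. At the transition state of the 1,3-dioxolan-2-yl member, H1-C1 and H1-C4 are about equally far along.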